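`C/[N+:7]([CH2-:8])=[CH:2]/C#N.C[C:1]#[CH:4]>>C[N:7]1[CH2:8][C:1](C)=[CH:4][C@@H:2]1C#N`

`C/[N+:7]([CH2-:8])=[CH:2]/C#N.CCO[C:1]#[CH:4]>>CCO[C:1]1=[CH:4][C@H:2](C#N)[N:7](C)[CH2:8]1`

As drawn, from left to right, either reaction is a 1,3-dipolar cycloaddition of an azomethine ylide to an alkyne.

The single change between the two structures lies on C1 of the alkyne: the methyl member carries a methyl group there, and the ethoxy member an ethoxy group, bound to C1 through its oxygen. Everything else in the drawings is common to both. The ylide has a methylene end, C8, which bears the formal negative charge and is bound to N7. N7 bears a methyl group and the formal positive charge, and it is double-bonded to C2, which carries a hydrogen and a cyano group. The alkyne is terminal: C4 carries a hydrogen, and C1 carries the varied group. In both members two bonds form, C2-C4 and C8-C1, and no bond breaks as drawn. C4-C1, a triple bond in the alkyne, stands as a double bond in the product, and N7-C2, a double bond in the ylide, as a single bond. The varied group therefore sits directly on an atom that gains a bond, the carbon to which C8 attaches. Each product is a neutral five-membered ring with one nitrogen atom in it. In that ring, N7 keeps its methyl group, C2 keeps its cyano group, C8 is a methylene between N7 and C1, and C1 retains the varied group at one end of the double bond to C4.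

A gap is called only where it is larger than 1.0 kcal/mol; the energies at both levels rest on the geometries optimised at B3LYP-D3(BJ)/def2-SVP; the kind of energy and the medium stay the same throughout: electronic energy, in the gas phase; the zero of both barriers is the separated molecules.

At M06-2X/def2-TZVP one finds a barrier of 6.1 kcal/mol for the methyl member and of 4.0 kcal/mol for the ethoxy member; the gap is 2.1 kcal/mol, and the lower barrier is the ethoxy member's.

At ωB97M-V/def2-TZVP, the methyl member has a barrier of 5.7 kcal/mol and the ethoxy member one of 3.2 kcal/mol: the ethoxy member has the lower one, by 2.5 kcal/mol.

From M06-2X/def2-TZVP to ωB97M-V/def2-TZVP the methyl member's barrier moves by -0.4 kcal/mol and the ethoxy member's by -0.8 kcal/mol; the gap between the two, counted as the ethoxy member's barrier less the methyl member's, changes from -2.1 kcal/mol to -2.5 kcal/mol, by 0.4 kcal/mol.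

With 77 pairs of 77 reactions of this class counted, by size, the median move is 0.6 kcal/mol for a barrier and 0.2 kcal/mol for a gap, and eight gaps of ten move by 0.3 kcal/mol or less; of the 51 pairs whose gap is called at M06-2X/def2-TZVP, the order is kept at ωB97M-V/def2-TZVP by 45, turned round by none and too close to call for 6; this pair is among those counted.

Should a further pair of this class come up, the gap at M06-2X/def2-TZVP stands for the gap at ωB97M-V/def2-TZVP, give or take 0.3 kcal/mol in eight cases of ten; the barriers themselves move at least twice as far: 0.6 kcal/mol in the median against 0.2 kcal/mol; what is counted is how the change of level carries through a pair, not the error of either level.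

With 0.4 kcal/mol, the move of this pair's gap lies beyond the 0.3 kcal/mol that eight of ten keep; the pair's order holds: the ethoxy member has the lower barrier at M06-2X/def2-TZVP and at ωB97M-V/def2-TZVP.

How often such an estimate holds was counted on some computed cases of the class; for further cases it may hold less often.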